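Which bonds have to be made and broken in `COC(=O)Oc1cn[c:9]([N:2]=[N+:8]=[N-:6])[n:7]c1>>COC(=O)Oc1cn[c:9]2[n:2][n:8][n:6][n:7]2c1`? N7-N6 forms, and the drawing breaks none of the bonds on the left.

As drawn, from left to right, this step is an azide-tetrazole ring closure.

What is the molecule on the left? It is a pyrimidine, a six-membered ring that holds two nitrogen atoms, N7 and an unlabelled one, both bonded to C9. C9 carries an azide group through N2, and the chain runs on from N2 to N8 and ends at N6. The formal charges of the chain are drawn as plus on N8 and minus on N6. The ring carbon opposite C9 bears a methyl carbonate group through an oxygen atom.

Which atoms does the new bond join? One is N6, the open end of the azide group. The other is N7, whose ring neighbours are C9 and a carbon that bears hydrogen.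

What is the molecule on the right? It is a bicycle, with a five-membered ring of C9, N2, N8, N6 and N7 that shares C9 and N7 with the six-membered ring. This new ring has four nitrogen atoms and one carbon. N7 is bonded to three ring atoms here, C9-N2 gains double-bond character, and the drawing carries no formal charges.

One set of geometries, optimised at B3LYP-D3(BJ)/def2-SVP, serves both levels; reaction energies are differences between the reactant and the product, each at its lowest located minimum; electronic energies in the gas phase are used throughout.

From M06-2X/def2-TZVP to ωB97M-V/def2-TZVP this step's reaction energy goes from 3.5 kcal/mol to 1.4 kcal/mol; that is a shift of -2.1 kcal/mol.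

Over 401 counted steps of this class, the median shift is -2.4 kcal/mol and eight of ten fall between -2.9 kcal/mol and -2.2 kcal/mol; this step, one of those counted, lies over that span.

As to a further step of the class, the class's rule gives its reaction energy at ωB97M-V/def2-TZVP as the one at M06-2X/def2-TZVP less 2.4 kcal/mol, with a margin of 0.5 kcal/mol (how far the span above reaches from its median); what the margin covers is the shift's spread among the counted steps, not the error of either level.

For this step the rule yields 3.5 kcal/mol less 2.4 kcal/mol, that is 1.1 kcal/mol, against 1.4 kcal/mol at ωB97M-V/def2-TZVP, 0.3 kcal/mol away, inside the margin; a step beyond the span's end nearer the median can still lie inside the margin, which is the span's longer side.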